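Question: how high is the barrier for loss of dihydrogen from the ring methylene of `CC1(C)CNC1=O`, and what does the transition state look like?

The forecaster could see the drawn structures, the list of bonds that change, and the setting in which the energy was wanted. It could see no number of the calculation. The reaction is `CC1(C)C(=O)[NH:7][CH2:4]1>>CC1(C)C(=O)[NH+:7]=[C-:4]1.[H][H]`. The reactant is a four-membered ring that holds a carbonyl carbon, the nitrogen N7, the methylene carbon C4 and a carbon with two methyl groups. C4 carries the two hydrogens H4a and H4b. In the step C4-H4a breaks, C4-H4b breaks and H4a-H4b forms, so the two hydrogens leave from one and the same carbon as `[H][H]`. What remains is `CC1(C)[C-:4]=[NH+:7]C1=O`, drawn with a negative formal charge on C4 and a positive one on N7. The three reacting atoms, C4, H4a and H4b, form a ring of three at the transition state.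

From these structures the forecaster reasoned that two carbon-hydrogen bonds would be traded for a single bond between the hydrogens and a divalent carbon of high energy. It expected the barrier to be governed by that cost. The forecaster thought that the lone pair on the nitrogen should help the divalent carbon, but it judged that this help would be weakened by the neighbouring carbonyl group. The forecaster argued that the small ring would force an unfavourable angle at the divalent carbon. It expected no help from the carbon with the two methyl groups. On the position of the saddle point, the forecaster held that a step so costly should have a transition state lying close to the product. On the geometry, the forecaster pictured an uneven departure in which one hydrogen would be further from the carbon than the other. It guessed a stretched distance for C4-H4a and a still greater one for C4-H4b.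

Now the calculation, beginning with the geometry. Both bonds from carbon to hydrogen start alike: the calculation gives C4-H4a measuring 1.10 Å at the reactant end of the path and C4-H4b measuring 1.10 Å. The saddle point shows H4a-H4b at 0.99 Å and C4-H4a at 1.23 Å and C4-H4b at 1.85 Å at the transition state. For the free dihydrogen the calculation gives H4a-H4b measuring 0.76 Å at the product end of the path.

How far have the bonds changed at that point? A convention is needed here: by bond order is meant the Wiberg bond order in the IAO basis, by charge the IAO charge, at B3LYP-D3(BJ)/def2-SVP. The calculation finds that the bond order of C4-H4a at the transition state, 0.61, is larger than that of C4-H4b, 0.51. Between the two hydrogens it gives an H4a-H4b bond order of 0.35 at the transition state. The bond to the nitrogen takes part as well, with a C4-N7 bond order of 1.24. By the same count, the three forming and breaking bonds have made 40% of their change in bond order on average. As for the course of the path, along the path the bonds change in one stage, and the calculation gives a synchronicity of 0.91 at the transition state. The charges separate the two hydrogens: the calculation puts 0.16 e on H4a at the transition state and -0.09 e on H4b.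

The energy comes next, and with it a second convention: energies are given in electronic energy at ωB97M-V/def2-TZVP//B3LYP-D3(BJ)/def2-SVP in the gas phase, unless something else is named, and a barrier is counted from the minimum at the reactant end of the path. The calculation gives a barrier of 94.6 kcal/mol in electronic energy above the minimum at the reactant end of the path at ωB97M-V/def2-TZVP//B3LYP-D3(BJ)/def2-SVP in the gas phase. For the step as a whole it gives a reaction energy of 73.0 kcal/mol in electronic energy between the minima at the two ends of the path at ωB97M-V/def2-TZVP//B3LYP-D3(BJ)/def2-SVP in the gas phase. With other functionals, on this one geometry the barrier in electronic energy above the minimum at the reactant end of the path in the gas phase comes to 90.4 kcal/mol at B3LYP-D3(BJ)/def2-SVP, 96.9 kcal/mol at M06-2X/def2-TZVP and 94.6 kcal/mol at ωB97M-V/def2-TZVP.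

The verdicts follow guess by guess. On the height of the barrier, the blind forecast of 92.0 kcal/mol for the barrier in electronic energy above the minimum at the reactant end of the path at ωB97M-V/def2-TZVP//B3LYP-D3(BJ)/def2-SVP in the gas phase came out 2.6 kcal/mol too low. On the place of the saddle point along the path, the blind forecast that the transition state would be late does not hold: the saddle point is early. On the hydrogen that stays nearer to C4, the blind forecast of 1.45 Å for C4-H4a at the transition state came out 0.22 Å too long. On the other hydrogen, the forecast of 1.65 Å for C4-H4b came out 0.20 Å too short.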